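`O=[c:1]1[o:8][c:4](-c2ccc(-c3cc(F)cc(F)c3)o2)[n:7][s:5]1>>O=[C:1]=[O:8].Fc1cc(F)cc(-c2ccc([C:4]#[N+:7][S-:5])o2)c1`

`O=[c:1]1[o:8][c:4](-c2ccc(Oc3ccccc3)o2)[n:7][s:5]1>>O=[C:1]=[O:8].c1ccc(Oc2ccc([C:4]#[N+:7][S-:5])o2)cc1`

The two reactions drawn here belong to one class: read from left to right, each is a loss of carbon dioxide from a 1,3,4-oxathiazol-2-one to a nitrile sulfide.

What stays the same in both reactions is the heterocycle that reacts and the furan ring attached to it. Each reactant holds a five-membered ring of one sulfur, one nitrogen, one oxygen and two carbons, with a carbonyl oxygen outside the ring. C1 is the carbonyl carbon, bonded to the ring oxygen O8 and the ring sulfur S5; C4 is bonded to O8 and the ring nitrogen N7, and N7 is bonded to S5. In the same step of each reaction, two bonds break, C4-O8 and S5-C1, and the ring opens into two fragments. C1-O8 rises to a double bond, and C1 leaves with O8 and the carbonyl oxygen as carbon dioxide. C4-N7 is drawn as a triple bond in the other product, where N7 carries a formal positive charge and S5 a formal negative charge. C4 also bears the furan ring, through one of the two carbons next to the furan oxygen.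

The one change lies on the other carbon next to the furan oxygen. In the 3,5-difluorophenyl member, this carbon bears a phenyl ring directly, with two fluorines on that ring; in the phenoxy member, it bears an oxygen linked to an unsubstituted phenyl ring. That furan carbon is neither a reacting atom nor a neighbour of one: the group stands on the far side of the furan ring from C4, and it keeps its place in the nitrile sulfide of each member.

One set of geometries, from B3LYP-D3(BJ)/def2-SVP, serves both kinds of energy, and the harmonic frequencies come from there too; the two barriers have the same kind of zero: the reactant at its lowest located minimum; no lower barrier is named where the two lie within 1.0 kcal/mol; every barrier below is computed at B3LYP-D3(BJ)/def2-SVP in the gas phase; zero-point-corrected means that the zero-point energy of the harmonic vibrations is added to the electronic energy.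

The barriers in electronic energy are 35.4 kcal/mol for the 3,5-difluorophenyl member and 32.3 kcal/mol for the phenoxy member: the phenoxy member has the lower barrier, by 3.1 kcal/mol.

In the zero-point-corrected energy the calculation gives 33.3 kcal/mol for the 3,5-difluorophenyl member and 30.3 kcal/mol for the phenoxy member; the gap is 3.0 kcal/mol, and the lower barrier is the phenoxy member's.

Going from electronic energy to the zero-point-corrected energy, the barrier of the 3,5-difluorophenyl member moves by -2.1 kcal/mol, that of the phenoxy member by -2.0 kcal/mol; the phenoxy member's barrier less the 3,5-difluorophenyl member's makes a gap of -3.1 kcal/mol before the change and of -3.0 kcal/mol after, a move of 0.1 kcal/mol.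

Over 189 counted pairs, made of 157 reactions of this class, a gap moves by 0.1 kcal/mol in the median where a barrier moves by 2.1 kcal/mol (sizes alone), and by 0.1 kcal/mol or less in eight pairs of ten; among the 73 pairs with a called gap in electronic energy the order is the same in the zero-point-corrected energy for 69, the other way round for none and too close to call for 4; this pair is one of those counted.

Turning to a further pair of the class, the gap in electronic energy stands for the gap in the zero-point-corrected energy, give or take 0.1 kcal/mol in eight cases of ten; the barriers themselves move at least twice as far: 2.1 kcal/mol in the median against 0.1 kcal/mol; the 0.1 kcal/mol comes from the spread of the gaps' moves and says nothing of the error of the harmonic treatment.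

This pair's gap moves by 0.1 kcal/mol, within the allowance of 0.1 kcal/mol; the order of the two holds, with the phenoxy member the lower in electronic energy as in the zero-point-corrected energy.

How often such an estimate holds was counted on some computed cases of the class; for further cases it may hold less often.

Outside that comparison, on the same geometries, the more reliable ωB97M-V/def2-TZVP gives electronic barriers of 43.9 kcal/mol for the 3,5-difluorophenyl member and 37.8 kcal/mol for the phenoxy member.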